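I start with what the forecaster could see. It had the two structures, the list of bonds that change, the level and the medium. It had no number from the calculation.

The reactant is `O=C(C(F)(F)F)/[CH:8]=[CH:6]\[O:1][CH2:7][CH:3]=[CH2:9]`. The product is `O=C(C(F)(F)F)[C@H:8]([CH2:9][CH:3]=[CH2:7])[CH:6]=[O:1]`. I read the labels off. O1 links C6 and C7. C7 is joined to C3, and C3 to C9. C6 is joined to C8, and C8 carries the trifluoroacetyl group. C8-C9 forms. O1-C7 breaks. C6-O1 rises to a double bond. C7-C3 rises to a double bond. C8-C6 drops to a single bond, and C3-C9 drops to a single bond as well. The reacting atoms form a ring of six atoms at the saddle point, a chair, with the trifluoroacetyl carbonyl group s-cis to the reacting C8-C6 double bond.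

Now the forecaster's reasoning. The forecaster pictured partial charge separation at the saddle point, with an enolate-like oxygen-bearing fragment and a cation-like allyl fragment. The forecaster reasoned that the carbonyl group on C8 should stabilise the negative character on the vinyl side. It expected the barrier to come out below that of an unsubstituted allyl vinyl ether for that reason. It also expected the breaking bond to be stretched beyond a normal single bond while the forming bond would still be long. On position, the forecaster thought that a downhill step should make the saddle point early. The forecaster judged that the stretching of the bond from oxygen to carbon would balance this, and it concluded that the saddle point would be central.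

I turn to the calculation, geometry first. The forming bond ends as C8-C9 at 1.55 Å at the product end of the path. The optimised saddle point has C8-C9 at 2.41 Å at the transition state. On this distance, the forecast of 2.30 Å for C8-C9 was 0.11 Å too short, which counts as a hit.

Next the bond that breaks. It starts as O1-C7 at 1.44 Å at the reactant end of the path. At the top of the path I find O1-C7 at 2.01 Å at the transition state. The forecast of 1.98 Å for O1-C7 was 0.03 Å too short, which counts as a hit.

How far has each bond come? One convention before that: the charges are IAO charges and the bond orders are of Wiberg's kind, in the IAO basis, at B3LYP-D3(BJ)/def2-SVP. The bond-order analysis shows that O1-C7 stands at 62% of its change in bond order at the transition state, and that C8-C9 stands at 27% of its change in bond order. As for the pair, the two forming and breaking bonds have made 45% of their change in bond order on average. Where the saddle point lies: the blind forecast that the transition state would be central holds: the saddle point is central.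

The energy remains. The convention is this: what follows is free energy (low modes after Grimme, 1 atm) at B3LYP-D3(BJ)/def2-TZVP on geometries from B3LYP-D3(BJ)/def2-SVP in the gas phase wherever nothing else is named, with each barrier counted from the reactant at its lowest located minimum. For the whole step the calculation finds a reaction energy in free energy (low modes after Grimme, 1 atm) between the separate, relaxed molecules of the two sides at B3LYP-D3(BJ)/def2-TZVP//B3LYP-D3(BJ)/def2-SVP in the gas phase that comes to -8.4 kcal/mol. The climb to the chair saddle point is a barrier in free energy (low modes after Grimme, 1 atm) above the reactant at its lowest located minimum at B3LYP-D3(BJ)/def2-TZVP//B3LYP-D3(BJ)/def2-SVP in the gas phase that comes to 25.8 kcal/mol. For the height, the blind forecast of 24.0 kcal/mol for the barrier in free energy (low modes after Grimme, 1 atm) above the reactant at its lowest located minimum at B3LYP-D3(BJ)/def2-TZVP//B3LYP-D3(BJ)/def2-SVP in the gas phase was 1.8 kcal/mol too low, which counts as a hit.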